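Student: Can you walk me through what happens when this nitrone meets this nitrile?

Tutor: Gladly, and we will take it slowly. Start at the reactant end, with the two molecules as they are drawn. One partner is `C1CC[CH:8]=[N+:9]([O-:7])C1`. It is a six-membered ring that contains N9, and C8, its ring neighbour, is joined to N9 by a double bond and carries one hydrogen. O7 is bonded to N9; O7 bears the formal negative charge and N9 the formal positive charge. The other partner is `FC(F)(F)[C:6]#[N:3]`. Here a trifluoromethyl group stands on C6, and C6 is joined to N3 by a triple bond.

Now write the whole step out: `C1CC[CH:8]=[N+:9]([O-:7])C1.FC(F)(F)[C:6]#[N:3]>>FC(F)(F)[C:6]1=[N:3][C@H:8]2CCCC[N:9]2[O:7]1`.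

As drawn, from left to right, this step is a 1,3-dipolar cycloaddition of a nitrone to a nitrile.

Compare the two sides atom by atom. Two bonds form, C8-N3 and O7-C6. C8, N9, O7, C6 and N3 make up a new five-membered ring, and it shares the C8-N9 bond with the old six-membered ring. In the drawing, C8-N9 drops to a single bond, and N3-C6 goes from a triple to a double bond. N9 and O7 bear no formal charge on the right-hand side. The trifluoromethyl group and the four remaining ring carbons between C8 and the far side of N9 appear alike on both sides, so our attention belongs on the atoms with labels.

We need two conventions for the numbers. What follows is electronic energy at B3LYP-D3(BJ)/def2-SVP in the gas phase wherever nothing else is named, with each barrier counted from the complex of the two partners. Charges are IAO charges and bond orders are Wiberg bond orders in the IAO basis.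

Now take the two pairs of atoms that have to join: C8 with N3, and O7 with C6. 2% into the stretch of the path in which the bonds change, the electronic energy at B3LYP-D3(BJ)/def2-SVP in the gas phase stands at 2.7 kcal/mol above the complex of the two partners; C8-N3 is 2.60 Å long (bond order 0.06), O7-C6 is 2.27 Å long (0.13).

Where does the transition state lie in the stretch that forms C8-N3 and O7-C6? The transition state comes at 47% of the stretch of the path in which the bonds change. Judged by how far the bond changes have come, the transition state is early.

How high does the path stand at that saddle point, with C8-N3 and O7-C6 forming? The calculation finds a 10.4 kcal/mol barrier in electronic energy above the complex of the two partners at B3LYP-D3(BJ)/def2-SVP in the gas phase. Right beside it stands a 10.6 kcal/mol barrier in electronic energy above the complex of the two partners at ωB97M-V/def2-TZVP//B3LYP-D3(BJ)/def2-SVP in the gas phase. The path runs in one stage.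

Now return to the same two pairs, C8 with N3 and O7 with C6, and read them once more. 99% into the stretch of the path in which the bonds change, the electronic energy at B3LYP-D3(BJ)/def2-SVP in the gas phase stands at 10.8 kcal/mol below the complex of the two partners; C8-N3 is 1.52 Å long (bond order 0.93), O7-C6 is 1.37 Å long (1.03). At 99% of that stretch the path is not yet at its end: the energy there lies 10.6 kcal/mol above the minimum at the product end of the path. For the step as a whole, the calculation gives a -21.4 kcal/mol reaction energy in electronic energy between the minima at the two ends of the path at B3LYP-D3(BJ)/def2-SVP in the gas phase.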